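As a bench chemist, I start with the groups around the reacting atoms, and the drawing lays them out: `C[C:8]([CH3:5])=[CH:3]/[C:4](C)=[N:6]/c1ccccc1Cl>>C[C:8](=[CH2:5])/[CH:3]=[C:4](/C)[NH:6]c1ccccc1Cl`. As drawn, from left to right, this step is a [1,5] sigmatropic shift of hydrogen from a methyl group, cis to the imine carbon and facing the lone pair of nitrogen, to the nitrogen of a 1-azadiene, giving a dienamine. The starting imine is `C[C:8]([CH3:5])=[CH:3]/[C:4](C)=[N:6]/c1ccccc1Cl`. C8 bears two methyl groups and a double bond to C3. C5 is the carbon of one of those methyl groups, and it carries H5, the hydrogen that moves. C3 bears one hydrogen and links C8 to C4. C4 bears a methyl group of its own and a double bond to N6. N6 bears a phenyl ring with a chlorine on the ring carbon next to the one attached to N6, and it has no hydrogen as drawn. The chain C5, C8, C3, C4, N6 has five atoms, with C5 and N6 at its ends. The H5-C5 bond breaks and the H5-N6 bond forms. C5-C8 rises to a double bond, and C8-C3 drops to a single bond. C3-C4 rises to a double bond, and C4-N6 drops to a single bond. In the product, `[CH2:5]=[C:8](C)/[CH:3]=[C:4](/C)[NH:6]c1ccccc1Cl`, C5 is a methylene end and N6 bears the former H5. On geometries from B3LYP-D3(BJ)/def2-SVP throughout: electronic energies in the gas phase, with barriers from the reactant at its lowest located minimum. The barrier of this step: 28.9 kcal/mol at M06-2X/def2-TZVP; 29.2 kcal/mol at ωB97M-V/def2-TZVP; the move, +0.3 kcal/mol. In its class 193 steps are computed alike, median move +0.5 kcal/mol; eight of ten of those steps lie between +0.2 kcal/mol and +0.8 kcal/mol: this step lies inside that span. Take what M06-2X/def2-TZVP gives for the barrier of a next step computed alike, add the class's median, and the result estimates the ωB97M-V/def2-TZVP barrier within an allowance of 0.3 kcal/mol: eight of ten or more of the counted steps lay inside. Left as it stands, this step's 28.9 kcal/mol at M06-2X/def2-TZVP lies 0.3 kcal/mol from its barrier at ωB97M-V/def2-TZVP; the sum comes to 29.4 kcal/mol with the median, 0.2 kcal/mol away: within the allowance. This step is one of the 193 steps counted.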